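`C[CH:8](C)[N+:7](=C(N)N)[O-:5]`

The bonds to be made and broken are these: C8-O5 forms and C8-N7 breaks, in `C[CH:8](C)[N+:7](=C(N)N)[O-:5]>>C[CH:8](C)[O:5][N:7]=C(N)N`. In this step, as in every member of its class, a carbon-oxygen bond forms and a carbon-nitrogen bond breaks; the members are steps that start from one molecule, all from a public data set and recomputed here. For the class it counts which bonds change and which of them share an atom, nothing else in the molecule; no member has more than 10 non-hydrogen atoms.

What is the starting molecule? It is a nitrone. N7 carries a formal positive charge, and O5, joined to N7 by a single bond, carries a formal negative charge. N7 has three neighbours: O5, C8 through a single bond, and an unlabelled carbon through a double bond. That unlabelled carbon bears two amino groups, so the three nitrogens around it make a guanidine frame.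

What stands at C8 and O5? C8 bears one hydrogen and two methyl groups, and its fourth bond goes to N7, which makes it the middle carbon of an isopropyl group. O5 has N7 as its one neighbour and bears no hydrogen.

What is new in the product? The isopropyl group now stands on oxygen: C8 bears O5 where it bore N7, O5 bears both C8 and N7, and N7 bears O5 and the double-bonded carbon. The formal charges of N7 and O5 are gone, and the product is a neutral molecule.

Both barriers are electronic energies in the gas phase, counted from the minimum at the reactant end of the path, on geometries from B3LYP-D3(BJ)/def2-SVP. This step's barrier reads 63.8 kcal/mol at B3LYP/def2-SVP and 64.0 kcal/mol at B3LYP-D3(BJ)/def2-SVP, a move by +0.2 kcal/mol. In its class, 145 steps computed alike, the same change comes to +0.8 kcal/mol in the median and to between +0.2 kcal/mol and +1.2 kcal/mol in eight of ten: this step lies at the lower edge of that span. The barrier at B3LYP-D3(BJ)/def2-SVP of a next step computed alike is estimated by its barrier at B3LYP/def2-SVP with the class's median added, give or take 0.6 kcal/mol: it held in eight of ten or more of these steps. With nothing added this step's barriers at B3LYP/def2-SVP and at B3LYP-D3(BJ)/def2-SVP lie 0.2 kcal/mol apart; the class's median added gives a sum of 64.6 kcal/mol, 0.6 kcal/mol away: within the allowance; for this one step adding the median widens the miss. This step is one of the 145 steps counted.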